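Which bonds have to be made and broken in `FC(F)[CH2:6][OH:9].C[C:5](C)=[N:3]c1cc(F)cc(F)c1>>FC(F)[CH:6]=[O:9].C[CH:5](C)[NH:3]c1cc(F)cc(F)c1`? H6-C5 and H9-N3 form; H6-C6 and O9-H9 break. C6-O9 rises to a double bond, and C5-N3 drops to a single bond. H6 leaves C6, the carbon that carries the difluoromethyl group, and ends on C5, the carbon with two methyl groups. H9 leaves O9 and ends on N3, the nitrogen that bears the ring with two fluorines. As drawn, from left to right, this step is an uncatalysed transfer of two hydrogens from an alcohol to an imine.

A barrier for this step means little until its level is named, so what has to be known? At which level was the saddle point found? The saddle point and the minima on both sides were optimised at B3LYP-D3(BJ)/def2-SVP, and every other level here is a single point on those geometries. How high is the barrier at each level? What does the reaction energy come to at each?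

Here the level is B3LYP-D3(BJ)/def2-SVP in the gas phase, energies are told in electronic energy and a barrier is measured from the separated molecules, save where something else is named. For the saddle point as optimised, the calculation has a 16.8 kcal/mol barrier above the separated molecules, in electronic energy at B3LYP-D3(BJ)/def2-SVP in the gas phase. The next thing to ask for is the barrier with the dispersion term left out, and that level yields a 25.3 kcal/mol barrier above the separated molecules, in electronic energy at B3LYP/def2-SVP//B3LYP-D3(BJ)/def2-SVP in the gas phase. Two further levels remain, each with another basis set. One of them brings a 23.3 kcal/mol barrier above the separated molecules, in electronic energy at PBE0-D3(BJ)/def2-TZVP//B3LYP-D3(BJ)/def2-SVP in the gas phase. The other brings a 30.4 kcal/mol barrier above the separated molecules, in electronic energy at M06-2X/def2-TZVP//B3LYP-D3(BJ)/def2-SVP in the gas phase.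

Now the two sides of the step, taken as separate molecules. The level of the geometries has a 0.5 kcal/mol reaction energy between the separate, relaxed molecules of the two sides, in electronic energy at B3LYP-D3(BJ)/def2-SVP in the gas phase. With the dispersion term left out, the calculation has a 1.0 kcal/mol reaction energy between the separate, relaxed molecules of the two sides, in electronic energy at B3LYP/def2-SVP//B3LYP-D3(BJ)/def2-SVP in the gas phase. The third level yields a 3.0 kcal/mol reaction energy between the separate, relaxed molecules of the two sides, in electronic energy at PBE0-D3(BJ)/def2-TZVP//B3LYP-D3(BJ)/def2-SVP in the gas phase. The fourth yields a 3.9 kcal/mol reaction energy between the separate, relaxed molecules of the two sides, in electronic energy at M06-2X/def2-TZVP//B3LYP-D3(BJ)/def2-SVP in the gas phase.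

What size has each shift of the barrier? The dispersion term comes up for scrutiny again: at B3LYP-D3(BJ)/def2-SVP, in electronic energy, the D3(BJ) dispersion term lowers the barrier, counted from the separated molecules, by 8.5 kcal/mol. A sceptic asks the same of the two remaining levels. For the third, with B3LYP-D3(BJ)/def2-SVP as the reference, PBE0-D3(BJ)/def2-TZVP//B3LYP-D3(BJ)/def2-SVP gives a barrier, counted from the separated molecules, that is 6.5 kcal/mol higher, in electronic energy in the gas phase. For the fourth, with B3LYP-D3(BJ)/def2-SVP as the reference, M06-2X/def2-TZVP//B3LYP-D3(BJ)/def2-SVP gives a barrier, counted from the separated molecules, that is 13.6 kcal/mol higher, in electronic energy in the gas phase.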